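`N#CC[C:8](CC#N)=[C:5]=O.FC(F)(F)[C:4]#[CH:3]`

Start with what sits on the reacting atoms. C8, the substituted carbon of the ketene, carries two cyanomethyl arms, each ending in a cyano group. Its neighbour C5 is the central ketene carbon and holds the oxygen. On the alkyne, C4 bears the trifluoromethyl group and C3 bears a hydrogen.

The step as drawn is `N#CC[C:8](CC#N)=[C:5]=O.FC(F)(F)[C:4]#[CH:3]>>N#CC[C:8]1(CC#N)[C:5](=O)[CH:3]=[C:4]1C(F)(F)F`. The step drawn here, read from left to right, is a [2+2] cycloaddition of a ketene with an alkyne to a cyclobutenone.

Two bonds form: C8-C4 and C5-C3. C8-C5 drops to a single bond, and the carbon-carbon triple bond of the alkyne appears as a double bond in the product. The drawn product is a four-membered ring with the ketone at C5, both cyanomethyl arms on C8, and the trifluoromethyl group on the ring carbon joined to C8.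

How high is the climb to the saddle point for this pair of molecules, and how far does that number differ from one level of theory to the next? What happens to the reaction energy across the same levels?

The saddle point and the minima on both sides were optimised at B3LYP-D3(BJ)/def2-SVP, and every other level here is a single point on those structures. For what comes next, here the level is B3LYP-D3(BJ)/def2-SVP in the gas phase, energies are told in electronic energy and a barrier is measured from the separated molecules, save where something else is named. On this footing the calculation finds a 24.7 kcal/mol barrier at B3LYP-D3(BJ)/def2-SVP in the gas phase, in electronic energy, above the separated molecules. The step as a whole comes with a reaction energy of -51.5 kcal/mol at B3LYP-D3(BJ)/def2-SVP in the gas phase, in electronic energy, between the separate, relaxed molecules of the two sides.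

What happens if the functional is kept and the basis set is changed? The computed climb is then a 28.6 kcal/mol barrier at B3LYP-D3(BJ)/def2-TZVP//B3LYP-D3(BJ)/def2-SVP in the gas phase, in electronic energy, above the separated molecules. Beside it stands a reaction energy of -42.5 kcal/mol at B3LYP-D3(BJ)/def2-TZVP//B3LYP-D3(BJ)/def2-SVP in the gas phase, in electronic energy, between the separate, relaxed molecules of the two sides. In electronic energy in the gas phase, the change from B3LYP-D3(BJ)/def2-SVP to B3LYP-D3(BJ)/def2-TZVP//B3LYP-D3(BJ)/def2-SVP raises the barrier, counted from the separated molecules, by 3.9 kcal/mol.

Which numbers come out if that basis set is kept and the functional is changed? Here the saddle point carries a 24.8 kcal/mol barrier at PBE0-D3(BJ)/def2-TZVP//B3LYP-D3(BJ)/def2-SVP in the gas phase, in electronic energy, above the separated molecules. For the overall step there is a reaction energy of -52.6 kcal/mol at PBE0-D3(BJ)/def2-TZVP//B3LYP-D3(BJ)/def2-SVP in the gas phase, in electronic energy, between the separate, relaxed molecules of the two sides. In electronic energy in the gas phase, the change from B3LYP-D3(BJ)/def2-SVP to PBE0-D3(BJ)/def2-TZVP//B3LYP-D3(BJ)/def2-SVP moves the barrier, counted from the separated molecules, by 0.1 kcal/mol: the two values count as about the same.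

And a level that differs from the starting one in both functional and basis set? The same structures now yield a 29.5 kcal/mol barrier at M06-2X/6-31G(d)//B3LYP-D3(BJ)/def2-SVP in the gas phase, in electronic energy, above the separated molecules. The two ends of the step are separated by a reaction energy of -52.5 kcal/mol at M06-2X/6-31G(d)//B3LYP-D3(BJ)/def2-SVP in the gas phase, in electronic energy, between the separate, relaxed molecules of the two sides. In electronic energy in the gas phase, the change from B3LYP-D3(BJ)/def2-SVP to M06-2X/6-31G(d)//B3LYP-D3(BJ)/def2-SVP raises the barrier, counted from the separated molecules, by 4.8 kcal/mol.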